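I begin with the drawn structures: `C(c1c(O)c(/[CH:9]=[CH:4]/C(=O)c2ccc(O)cc2)c2c(C=CC(C)(O2)C)c1O)/C=C(\C)CCC=C(C)C.o1[cH:2][cH:3][cH:5][cH:8]1>>CC1(Oc2c([C@H:9]3[C@H:2]4O[C@@H:8]([C@@H:4]3C(=O)c3ccc(cc3)O)[CH:5]=[CH:3]4)c(O)c(c(c2C=C1)O)C/C=C(/CCC=C(C)C)C)C`. On the left stand the substrate and the furan. The substrate has a double bond between C9 and C4. C4 carries a ketone carbonyl group, and C9 carries the fused ring system. In the furan, C2 and C8 sit on either side of the ring oxygen. On the right, two bonds form: C9-C2 and C4-C8. C9-C4 becomes single. C3-C5 rises to a double bond, while C2-C3 and C5-C8 become single. The ring oxygen now bridges C2 and C8.

The drawing shows a Diels-Alder reaction.

Before any calculation, I take up a forecast. The forecaster saw the structures, the changing bonds, the method and the questions, and no number. The forecaster reasoned that the furan would be a poor diene because the addition would sacrifice its ring stabilisation. The forecaster expected a single carbonyl group to give the enone only limited activation. It reasoned that donation from the electron-rich ring on C9 would blunt that activation. It reasoned that the two ortho substituents would twist this ring out of conjugation and hamper the approach of the furan. The forecaster concluded that these penalties would decide the barrier.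

For the geometry, the forecaster reasoned that polarisation of the enone would make C9 the electrophilic end. It expected C9-C2 to be the shorter new bond at the transition state and C4-C8 the longer. It reasoned that donation from the ring on C9 would reduce the gap between them, but that the gap would remain.

Now I turn to the calculation. Energies and structures rest on OrbMol v2, which is a neural network potential. The potential was trained to match ωB97M-V/def2-TZVPD. Energies and geometries both carry a correction from a small network taught on related steps at the potential's target DFT level. The measure is gas-phase electronic energy, from the partners' complex.

How high is the climb? The calculation finds an activation barrier of 28.2 kcal/mol. The blind forecast of 25.0 kcal/mol for the barrier was 3.2 kcal/mol too low. Just one starting arrangement and conformer of the partners was followed.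

I note the overall energy of the step too: it comes with a 0.2 kcal/mol reaction energy from one end of the path to the other.

Next I want a measure of the bonding. GFN2-xTB yielded both the charges and the Wiberg bond orders. The new bonds show a bond order of 0.41 for C9-C2 in the transition structure and a bond order of 0.33 for C4-C8. The alkene carries a bond order of 1.36 for C9-C4. Inside the furan ring I read a bond order of 1.29 for C2-C3, a bond order of 1.56 for C3-C5 and a bond order of 1.30 for C5-C8.

What about charge between the partners? The furan has given up electron density at the saddle point, and the substrate has taken up electron density at the saddle point.

Now the lengths. For scale, I take C9-C2 at 1.57 Å at the end of the path and C4-C8 at 1.57 Å at the product end of the path.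

I commit to one new bond at a time. The optimised structure has C9-C2 measuring 2.05 Å in the transition state. The forecast of 2.06 Å for C9-C2 proved 0.01 Å too long.

The other new bond remains. Here I read C4-C8 at 2.15 Å in the transition state. The guess of 2.35 Å for C4-C8 proved 0.20 Å too long. The carbonyl group on the alkene lies under the diene (endo), and the other approach is not told here.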